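`C[C:5](=O)[O:9]/[CH:1]=[CH:4]\[C:7](c1ccccn1)=[O:3]>>C[C:5](=O)[O:3]/[C:7](c1ccccn1)=[CH:4]\[CH:1]=[O:9]`

`CC(C)(C)[C:7](/[CH:4]=[CH:1]\[O:9][C:5](C)=O)=[O:3]>>CC(C)(C)/[C:7](=[CH:4]/[CH:1]=[O:9])[O:3][C:5](C)=O`

Each of the two reactions drawn here, read from left to right, is a 1,5-shift of an acyl group between the two oxygens of an enol ester of a 1,3-dicarbonyl compound.

The single change between the two structures is the group on C7: the 2-pyridyl member has a pyridine ring joined through the ring carbon next to its nitrogen, and the tert-butyl member has a quaternary carbon carrying three methyl groups. The rest of the two reactants is the same. Each reactant is an enol acetate: the acetyl carbon C5 is bonded to O9, O9 to C1, C1 is double-bonded to C4, C4 is joined to C7, and C7 is a ketone carbon with O3 as its carbonyl oxygen. In both members O3-C5 forms and O9-C5 breaks, so the acetyl group ends up on O3. Along the chain, as drawn, O3-C7 drops to a single bond, C7-C4 rises to a double bond, C4-C1 drops to a single bond, and C1-O9 rises to a double bond. The changed group is attached directly to C7, which is bonded to O3, so it stands next to an atom that takes on a new bond. Its own bond to C7 is drawn single on both sides. Each product is again an enol acetate, with the acetate oxygen O3 on C7, which keeps its group, and with C1 now an aldehyde carbon.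

Two barriers that lie 1.0 kcal/mol or less apart count as too close to call; both kinds of energy rest on the geometries computed at B3LYP-D3(BJ)/def2-SVP, and the harmonic frequencies are computed there too; the two barriers have one kind of zero: the reactant at its lowest located minimum; the level and the medium stay the same throughout: B3LYP-D3(BJ)/def2-SVP, in the gas phase; 298.15 K and 1 atm, ideal gas, are the conditions of the free energies.

For the 2-pyridyl member the barrier in electronic energy is 14.4 kcal/mol, for the tert-butyl member it is 13.2 kcal/mol; the gap is 1.2 kcal/mol, and the lower barrier is the tert-butyl member's.

The 2-pyridyl member comes to a barrier of 15.8 kcal/mol in free energy, the tert-butyl member to one of 15.1 kcal/mol, a gap of 0.7 kcal/mol: too close to call.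

The barriers move by +1.4 kcal/mol for the 2-pyridyl member and by +1.9 kcal/mol for the tert-butyl member between electronic energy and free energy; the gap, the tert-butyl member's barrier less the 2-pyridyl member's, goes from -1.2 kcal/mol to -0.7 kcal/mol: a move of 0.5 kcal/mol.

Over 311 counted pairs, made of 235 reactions of this class, a single barrier moves by a median of 0.6 kcal/mol, the gap of a pair by a median of 0.4 kcal/mol, signs left aside; eight of ten gaps keep within 0.7 kcal/mol; counted over the 175 pairs whose gap is called in electronic energy: the same order in free energy in 148, the other order in none, too close to call in 27; the count holds this pair too.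

With a further pair of the class in view, the gap in electronic energy stands for the gap in free energy, give or take 0.7 kcal/mol in eight cases of ten; the barriers themselves move somewhat further: 0.6 kcal/mol in the median against 0.4 kcal/mol, less than twice as far; the 0.7 kcal/mol comes from the spread of the gaps' moves and holds nothing of the error of the harmonic treatment.

For this pair the gap's move is 0.5 kcal/mol: within the 0.7 kcal/mol of eight in ten; and the order that is called in electronic energy cannot be called in free energy.

How often such an estimate holds was counted on some computed cases of the class; for further cases it may hold less often.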